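Read the drawing before believing anything else. The reaction as drawn is `c1ccc([C:2]#[N+:7][S-:3])cc1.CCOC(=O)C[C:4]#[CH:8]>>CCOC(=O)C[c:4]1[c:2](-c2ccccc2)[n:7][s:3][cH:8]1`. A sceptic asks of each reacting atom what is actually attached to it. In the nitrile sulfide, C2 carries a phenyl ring and is triple-bonded to N7, which bears the formal positive charge; N7 is joined to S3, which bears the formal negative charge. In the alkyne, C8 is the terminal carbon and carries one hydrogen, while C4 carries a methylene group, and that methylene leads on to the ethyl ester group.

As drawn, from left to right, this step is a 1,3-dipolar cycloaddition of a nitrile sulfide to an alkyne.

Two bonds must form, C2-C4 and S3-C8. The product holds a five-membered ring with sulfur and nitrogen side by side. C2-N7 is drawn triple in the nitrile sulfide and stands in the ring of the product; C4-C8 is drawn triple in the alkyne and stands there too. C2 brings the phenyl ring and C4 brings the methylene, so these two substituents sit on neighbouring ring carbons. In the product S3 is bonded to C8, the carbon with the hydrogen.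

Three matters stay open: where the transition state lies, how high it stands, and what energy separates the two ends of the path. The drawing settles none of them, and the terms of any number must be plain.

Unless something else is named, an energy here is an electronic energy at B3LYP-D3(BJ)/def2-SVP in the gas phase and a barrier is counted from the complex of the two partners. Charges are IAO charges and bond orders are Wiberg bond orders in the IAO basis.

Take C2 and C4, then S3 and C8: how far apart do they stand, and at what energy? 2% into the stretch of the path in which the bonds change, the electronic energy at B3LYP-D3(BJ)/def2-SVP in the gas phase stands at 11.9 kcal/mol above the complex of the two partners; C2-C4 is 2.67 Å long (bond order 0.06), S3-C8 is 2.84 Å long (0.09).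

Where does the transition state lie? The transition state is reached at 24% of the stretch of the path in which the bonds change.

How high is it? The calculation finds a barrier of 16.7 kcal/mol in electronic energy above the complex of the two partners at B3LYP-D3(BJ)/def2-SVP in the gas phase. Beside it stands a barrier of 18.8 kcal/mol in electronic energy above the complex of the two partners at ωB97M-V/def2-TZVP//B3LYP-D3(BJ)/def2-SVP in the gas phase.

What share of their change in bond order have the two forming bonds made there? At the transition state the two forming bonds stand, on average, at 20% of their change in bond order; under 40% counts as early and over 60% as late, so it is early; the per cent of the stretch measures something else, the place on the way. Along the path the bonds change in one stage.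

Then C2-C4 and S3-C8 once more, on the far side of the barrier: what lengths and orders do they have now? 75% into the stretch of the path in which the bonds change, the electronic energy at B3LYP-D3(BJ)/def2-SVP in the gas phase stands at 31.6 kcal/mol below the complex of the two partners; C2-C4 is 1.60 Å long (bond order 1.01), S3-C8 is 2.19 Å long (0.92).

From the point at 75% of that stretch the energy has 38.2 kcal/mol yet to fall to the minimum at the product end of the path. The whole step comes to a -69.8 kcal/mol reaction energy in electronic energy between the minima at the two ends of the path at B3LYP-D3(BJ)/def2-SVP in the gas phase. B3LYP-D3(BJ)/def2-SVP puts this step's reaction energy too high: on the same geometries ωB97M-V/def2-TZVP gives -78.5 kcal/mol.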